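`O=[N+]([O-])c1cccc([C@H:7]2[CH:8]=[CH:3][CH2:4][S@@:5](=O)[O:6]2)c1`

C7 carries the aryl group, a phenyl ring with a nitro group meta to the point of attachment, and it is also bonded to the ring oxygen O6. Next to it lies C8, which shares a ring double bond with C3. C4 is a methylene group between C3 and the sulfur atom S5, and S5 is bonded to O6 and carries one terminal oxygen. The atoms C7, C8, C3, C4, S5 and O6 close a ring of six atoms. The step as drawn is `O=[N+]([O-])c1cccc([C@H:7]2[CH:8]=[CH:3][CH2:4][S@@:5](=O)[O:6]2)c1>>O=[N+]([O-])c1cccc(/[CH:7]=[CH:8]/[CH:3]=[CH2:4])c1.O=[S:5]=[O:6]`. As drawn, from left to right, this step is a retro-hetero-Diels-Alder loss of sulfur dioxide from a sultine to a diene.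

Two bonds break, C4-S5 and C7-O6. C8-C7 rises to a double bond. C4-C3 rises to a double bond. C3-C8 drops to a single bond. O6-S5 rises to a double bond. The aryl group stays on C7 of the diene, and the terminal oxygen stays on S5 and becomes the other oxygen of the sulfur dioxide.

The saddle point of this step and the minima on both sides were optimised at B3LYP-D3(BJ)/def2-SVP. At the saddle point the reacting atoms form a ring of six atoms, and the transition state is endo. Every other level named here is a single point on those geometries. How high is the barrier at the level of the geometries? What does each single-point level make of the same saddle point? And what reaction energy belongs to each level?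

What follows is electronic energy at B3LYP-D3(BJ)/def2-SVP in the gas phase wherever nothing else is named, with each barrier counted from the reactant at its lowest located minimum. Three single-point levels stand beside this one, and their shifts come first. Set against B3LYP-D3(BJ)/def2-SVP, B3LYP/6-31G(d)//B3LYP-D3(BJ)/def2-SVP lowers the barrier, counted from the reactant at its lowest located minimum, by 1.6 kcal/mol, both in electronic energy in the gas phase. The next level keeps the basis set of that single point and changes the functional. Set against B3LYP-D3(BJ)/def2-SVP, M06-2X/6-31G(d)//B3LYP-D3(BJ)/def2-SVP raises the barrier, counted from the reactant at its lowest located minimum, by 7.3 kcal/mol, both in electronic energy in the gas phase. The last level differs from that one in both functional and basis set. Set against B3LYP-D3(BJ)/def2-SVP, ωB97X-D/6-311+G(d,p)//B3LYP-D3(BJ)/def2-SVP raises the barrier, counted from the reactant at its lowest located minimum, by 4.4 kcal/mol, both in electronic energy in the gas phase.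

The barriers themselves take the same order of levels, behind the value at the level of the geometries. On the geometries optimised at B3LYP-D3(BJ)/def2-SVP, the saddle point's and those of the minima on both sides, the barrier in electronic energy above the reactant at its lowest located minimum in the gas phase comes to 17.2 kcal/mol at B3LYP-D3(BJ)/def2-SVP, 15.6 kcal/mol at B3LYP/6-31G(d), 24.5 kcal/mol at M06-2X/6-31G(d) and 21.7 kcal/mol at ωB97X-D/6-311+G(d,p).

There remain the two sides of the step, the sultine on one side and the diene with sulfur dioxide on the other. The sequence opens with a 10.4 kcal/mol reaction energy in electronic energy between the separate, relaxed molecules of the two sides at B3LYP-D3(BJ)/def2-SVP in the gas phase. Next stands a 0.4 kcal/mol reaction energy in electronic energy between the separate, relaxed molecules of the two sides at B3LYP/6-31G(d)//B3LYP-D3(BJ)/def2-SVP in the gas phase. Then comes a 15.4 kcal/mol reaction energy in electronic energy between the separate, relaxed molecules of the two sides at M06-2X/6-31G(d)//B3LYP-D3(BJ)/def2-SVP in the gas phase. The sequence closes with a 9.3 kcal/mol reaction energy in electronic energy between the separate, relaxed molecules of the two sides at ωB97X-D/6-311+G(d,p)//B3LYP-D3(BJ)/def2-SVP in the gas phase.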